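Bonds to track in `CC(=O)[O:5][C@:7]1(C)[N:3]=[N:9]1>>CC(=O)[O:5][C:7]C.[N:3]#[N:9]`: C7-N3 and C7-N9 break, none forms, and N3-N9 rises to a triple bond. As drawn, from left to right, this step is a loss of dinitrogen from a diazirine to a carbene. C7 starts in a three-membered ring with N3 and N9, and it also carries a methyl group and O5 of the acetate group. On the product side C7 holds those two substituents alone, and N3 and N9 leave as dinitrogen.

Note to self: one saddle point, several correct numbers. How high is this one? Which kind of energy is being quoted, and from which zero? Does each thermal term move the figure, and in which direction? How far apart do the kinds lie?

Fixing the convention: unless something else is named, an energy here is an electronic energy at ωB97M-V/def2-TZVP on geometries from B3LYP-D3(BJ)/def2-SVP in the gas phase, and a barrier is counted from the reactant at its lowest located minimum. Start from the bare electronic surface, where the step has a barrier of 36.1 kcal/mol in electronic energy above the reactant at its lowest located minimum at ωB97M-V/def2-TZVP//B3LYP-D3(BJ)/def2-SVP in the gas phase. Every later figure in these notes belongs to this same saddle point; only the way of counting changes, so keep the kinds apart when quoting.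

On the next rung of the ladder, the step shows a barrier of 33.7 kcal/mol in electronic energy with zero-point energy above the reactant at its lowest located minimum at ωB97M-V/def2-TZVP//B3LYP-D3(BJ)/def2-SVP in the gas phase. The enthalpy of activation is the enthalpy difference between the transition state and the reactant, each taken as electronic energy plus zero-point energy plus the thermal and pressure-volume terms. With that definition in hand, the same saddle point comes out with a barrier of 33.9 kcal/mol in enthalpy above the reactant at its lowest located minimum at ωB97M-V/def2-TZVP//B3LYP-D3(BJ)/def2-SVP in the gas phase.

Moving on to free energy, the saddle point carries a barrier of 33.6 kcal/mol in free energy (harmonic, 1 atm) above the reactant at its lowest located minimum at ωB97M-V/def2-TZVP//B3LYP-D3(BJ)/def2-SVP in the gas phase. Written as a shift, going from electronic energy to free energy (harmonic, 1 atm) at B3LYP-D3(BJ)/def2-SVP in the gas phase lowers the barrier, counted from the reactant at its lowest located minimum, by 2.5 kcal/mol.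

What does the treatment of the low modes do? The calculation has a barrier of 33.5 kcal/mol in free energy (low modes after Grimme, 1 atm) above the reactant at its lowest located minimum at ωB97M-V/def2-TZVP//B3LYP-D3(BJ)/def2-SVP in the gas phase.

And the standard state? With harmonic modes, the step has a barrier of 33.6 kcal/mol in free energy (harmonic, 1 M) above the reactant at its lowest located minimum at ωB97M-V/def2-TZVP//B3LYP-D3(BJ)/def2-SVP in the gas phase. With the low-mode treatment kept, it has a barrier of 33.5 kcal/mol in free energy (low modes after Grimme, 1 M) above the reactant at its lowest located minimum at ωB97M-V/def2-TZVP//B3LYP-D3(BJ)/def2-SVP in the gas phase.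

Where does the step lead? The step has a 12.0 kcal/mol reaction energy in electronic energy between the minima at the two ends of the path at B3LYP-D3(BJ)/def2-SVP in the gas phase. Its end point shows a 7.4 kcal/mol reaction energy in electronic energy between the minima at the two ends of the path at ωB97M-V/def2-TZVP//B3LYP-D3(BJ)/def2-SVP in the gas phase.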